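`COC(=O)C[N+:7]([B-:4](F)(F)[CH2:3][CH:6]=[CH2:2])=[CH2:5]>>COC(=O)C[N:7]([B:4](F)F)[CH2:5][CH2:2][CH:6]=[CH2:3]`

`COC(OC)[N+:7]([B-:4](F)(F)[CH2:3][CH:6]=[CH2:2])=[CH2:5]>>COC(OC)[N:7]([B:4](F)F)[CH2:5][CH2:2][CH:6]=[CH2:3]`

The two reactions drawn here belong to one class: read from left to right, each is a transfer of the allyl group from boron to the imine carbon within the adduct of an allylborane with an imine, over a ring of six, giving an aminoborane.

Both reactions share the same six reacting atoms and the same allyl unit. In the (methoxycarbonyl)methyl member and the dimethoxymethyl member alike, the reactant is an overall neutral adduct. Its imine nitrogen N7, formally positive, is bonded to boron B4, formally negative. B4 also bears two fluorines and the allyl chain of C3, C6 and C2, with its double bond between C6 and C2, while N7 is doubly bonded to the methylene carbon C5. In each reaction, C2-C5 forms and C3-B4 breaks. C6-C3 rises to a double bond, C2-C6 drops to a single bond, and N7-C5 drops to a single bond.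

The one change from member to member is the remaining substituent on N7. The (methoxycarbonyl)methyl member carries there a methylene carbon bearing a methyl ester; the dimethoxymethyl member carries a carbon bearing one hydrogen and two methoxy groups. Either group stands outside the ring of reacting atoms, bonded to N7, which lies next to C5, the atom that takes up the new bond, and next to B4, the atom that gives up the old one. Each product is an uncharged, open-chain aminoborane: N7 holds B4 with its two fluorines, the varied group, and a four-carbon chain running through C5, C2, C6 and C3, its double bond now between C6 and C3.

Both levels use one set of geometries, optimised at B3LYP-D3(BJ)/def2-SVP; all barriers here are electronic energies in the gas phase; gaps of 1.0 kcal/mol or less are left uncalled; both members' barriers are counted from the reactant at its lowest located minimum.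

The (methoxycarbonyl)methyl member comes to a barrier of 5.8 kcal/mol at B3LYP/def2-SVP, the dimethoxymethyl member to one of 3.6 kcal/mol; between the two lies a gap of 2.2 kcal/mol, the dimethoxymethyl member being the lower.

For the (methoxycarbonyl)methyl member the barrier at B3LYP-D3(BJ)/def2-SVP is 4.4 kcal/mol, for the dimethoxymethyl member it is 2.4 kcal/mol: the dimethoxymethyl member has the lower barrier, by 2.0 kcal/mol.

Going from B3LYP/def2-SVP to B3LYP-D3(BJ)/def2-SVP, the barrier of the (methoxycarbonyl)methyl member moves by -1.4 kcal/mol, that of the dimethoxymethyl member by -1.2 kcal/mol: the gap (the dimethoxymethyl member's barrier less the (methoxycarbonyl)methyl member's) goes from -2.2 kcal/mol to -2.0 kcal/mol and so moves by 0.2 kcal/mol.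

Taking the counted pairs of the class together, 182 pairs of 134 reactions, the median size of a barrier's move is 1.4 kcal/mol, that of a gap's move 0.4 kcal/mol; 1.5 kcal/mol or less is the move of eight gaps in ten; where the gap is called at B3LYP/def2-SVP, in 113 pairs, the order holds at B3LYP-D3(BJ)/def2-SVP in 99, turns in none and is too close to call in 14; this pair is among those counted.

When a further pair of the class is taken up, the gap at B3LYP-D3(BJ)/def2-SVP is usually found within 1.5 kcal/mol of the gap at B3LYP/def2-SVP; the barriers themselves move at least twice as far: 1.4 kcal/mol in the median against 0.4 kcal/mol; these numbers are on the change of level alone, not on how true either level is.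

This pair's own move of the gap, 0.2 kcal/mol, lies within the 1.5 kcal/mol that covers eight cases of ten; the pair's order holds: the dimethoxymethyl member has the lower barrier at B3LYP/def2-SVP and at B3LYP-D3(BJ)/def2-SVP.

How often such an estimate holds was counted on some computed cases of the class; for further cases it may hold less often.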